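The reactant `[H]/N=C(CO)/C(O)=C\C` can be read atom by atom from its labelled form, `[H]/[N:8]=[C:6](/[C:9](O)=[CH:10]\[CH3:4])[CH2:3]O`. C6 is the imine carbon: it is doubly bonded to N8, which carries a hydrogen, and singly bonded both to the hydroxymethyl carbon C3 and to C9. C9 bears a hydroxyl group and is doubly bonded to C10, and C10 carries the methyl carbon C4, from which H4 is taken. The products are methanol, `[CH3:3]O`, and the cumulated imine `[CH2:4]=[CH:10][C:9](O)=[C:6]=[NH:8]`. Going from one side to the other, C3-H4 forms, while C4-H4 breaks and C3-C6 breaks. In the drawn structures C4-C10 rises to a double bond, C9-C10 drops to a single bond, and C9-C6 rises to a double bond. The atoms H4, C4, C10, C9, C6 and C3 make up a six-membered ring at the transition state, and N8 stands outside that ring.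

From the structures alone, the forecaster reasoned that such a fragmentation should be costly, since the carbon-carbon bond to be cleaved was thought to have no special weakening and the hydrogen would come from what it mistook for an unactivated methyl group, though that methyl is in fact allylic. It reasoned that the enol hydroxyl and the imine should soften the climb, and that the two closed-shell products should help as well. As to sequence, the forecaster expected the hydrogen to depart from C4 first, with its new bond to C3 expected to come slightly behind that breaking. The forecaster pictured a transition state lying midway, with all three bond changes partly advanced. The path should then descend to the products in a single concerted stage.

Two conventions are needed for following the path: the level is B3LYP-D3(BJ)/def2-SVP in the gas phase and the energies are given in electronic energy, unless something else is named; a barrier is counted from the minimum at the reactant end of the path. In addition, the bond orders are of Wiberg's kind, in the IAO basis.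

At the reactant end of the stretch, the things to look at are the separation of H4 from C3 and the length of the bond from C3 to C6. In the calculation, 1% into the stretch of the path in which the bonds change, the electronic energy at B3LYP-D3(BJ)/def2-SVP in the gas phase stands at 35.5 kcal/mol above the minimum at the reactant end of the path; C3-H4 is 2.14 Å long (bond order 0.01), C4-H4 is 1.08 Å long (0.94), C3-C6 is 1.83 Å long (0.84).

The next place to inspect is the summit, where the same three contacts are read again. Here 76% into that stretch the energy stands at 89.7 kcal/mol; C3-H4 is 1.52 Å long (bond order 0.37), C4-H4 is 1.30 Å long (0.55), C3-C6 is 2.57 Å long (0.24). For the location of the saddle point, the transition state lies at 76% of the stretch of the path in which the bonds change. On the relative progress of the carbon-carbon cleavage there, C3-C6 is further along than C4-H4 at the transition state, and for the two bonds to hydrogen, C4-H4 and C3-H4 are about equally far along at the transition state.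

The height of the summit defines an 89.7 kcal/mol barrier in electronic energy above the minimum at the reactant end of the path at B3LYP-D3(BJ)/def2-SVP in the gas phase. A single-point evaluation on the same geometries yields a 97.9 kcal/mol barrier in electronic energy above the minimum at the reactant end of the path at ωB97M-V/def2-TZVP//B3LYP-D3(BJ)/def2-SVP in the gas phase.

What became of the forecast can now be stated item by item. On the height, the blind forecast of 50.0 kcal/mol for the barrier in electronic energy above the minimum at the reactant end of the path at B3LYP-D3(BJ)/def2-SVP in the gas phase came out 39.7 kcal/mol too low. The blind forecast that C4-H4 would change before C3-H4 along the path stays open: the calculation does not settle it. Regarding the position of the saddle point, the forecast that the transition state would be central holds: judged by how far the bond changes have come, the transition state is central. Finally, for the form of the path: the forecast that the path would run in one stage holds: along the path the bonds change in one stage.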